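`N[C:4](O)=[O:5].C=[N:9][CH:3](C)C`

Carbamic acid carries two groups on its carbonyl carbon C4 besides the carbonyl oxygen O5: an amino group and a hydroxyl group. In the imine partner, N9 is doubly bonded to a methylene end and singly bonded to C3, and C3 bears two methyl groups and one hydrogen. The reaction as drawn is `N[C:4](O)=[O:5].C=[N:9][CH:3](C)C>>C=[N:9][C:4](N)(O)[O:5][CH:3](C)C`. Both partners and the product are drawn without formal charges.

The labels fix what has to happen. N9-C4 forms, C3-O5 forms, C3-N9 breaks, and C4-O5 drops to a single bond. Seen from N9, the neighbour C3 is exchanged for C4, and the double bond to the methylene end stays. Seen from O5, the double bond to C4 gives way to two single bonds, one to C4 and one to C3. Seen from C4, a carbon with three neighbours becomes a carbon with four: the amino nitrogen, the hydroxyl oxygen, O5 and N9. The atoms N9, C4, O5 and C3 make up the ring of four reacting atoms at the transition state.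

From these structures the forecaster reasoned that N9 would be a reasonable nucleophile. The forecaster judged C4 to be the obvious electrophile despite its two donating neighbours. The N9-C4 contact should therefore develop first. The forecaster argued that O5 would gain negative charge as that contact grew. Only then should C3 begin to slide from N9 toward O5. The forecaster thought this migration would be the costly part of the path. A secondary carbon would have to leave nitrogen and bond to oxygen within a four-membered arrangement. The forecaster pictured the path as two recognizable stages: nitrogen attack on carbon, then alkyl transfer. The two stages should share one transition state. The forecaster reasoned that poorly aligned forming bonds would make the insertion intrinsically expensive. The transition state should lie roughly midway along the path, with N9-C4 largely formed and C3 between N9 and O5.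

The path can now be followed from the reactant end. Unless something else is named, an energy here is an electronic energy at B3LYP-D3(BJ)/def2-SVP in the gas phase, and a barrier is counted from the complex of the two partners. Bond orders are Wiberg bond orders in the IAO basis.

N9 is the atom to watch, shared by the bond that forms to C4 and the bond that breaks to C3. Beside these two stands the contact between C3 and O5, the other bond that forms. 49% into the stretch of the path in which the bonds change, the electronic energy at B3LYP-D3(BJ)/def2-SVP in the gas phase stands at 68.9 kcal/mol above the complex of the two partners; N9-C4 is 1.58 Å long (bond order 0.70), C3-O5 is 2.45 Å long (0.04), C3-N9 is 1.92 Å long (0.69).

Where does the transition state lie? The transition state lies at 68% of the stretch of the path in which the bonds change. The blind forecast that the transition state would be central does not hold: judged by how far the bond changes have come, the transition state is late.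

The height of this saddle point comes next. The calculation gives a barrier in electronic energy above the complex of the two partners at B3LYP-D3(BJ)/def2-SVP in the gas phase that comes to 82.0 kcal/mol. Beside it stands a barrier in electronic energy above the complex of the two partners at ωB97M-V/def2-TZVP//B3LYP-D3(BJ)/def2-SVP in the gas phase that comes to 84.2 kcal/mol. The blind forecast of 45.0 kcal/mol for the barrier in electronic energy above the complex of the two partners at B3LYP-D3(BJ)/def2-SVP in the gas phase was 37.0 kcal/mol too low.

Do the bonds change together or one after the other? N9-C4 is half changed at 23% of the stretch of the path in which the bonds change. C3-N9 is half changed at 60% of that stretch. C3-O5 is half changed at 77% of that stretch. Along the path C3-O5 lags behind N9-C4. On the sequence of the bonds, the blind forecast that N9-C4 would change before C3-N9 along the path holds: along the path C3-N9 lags behind N9-C4.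

One matter remains: the shape of the path. The forecast that the path would run in two stages does not hold: the path runs in one stage.

Beyond the transition state the pair to watch is C3 and O5, next to the contact between C3 and N9. 75% into the stretch of the path in which the bonds change, the electronic energy at B3LYP-D3(BJ)/def2-SVP in the gas phase stands at 79.7 kcal/mol above the complex of the two partners; N9-C4 is 1.49 Å long (bond order 0.87), C3-O5 is 2.13 Å long (0.42), C3-N9 is 2.30 Å long (0.20). At 75% of that stretch the path is not yet at its end: the energy there lies 58.5 kcal/mol above the minimum at the product end of the path. The calculation gives a reaction energy of 21.2 kcal/mol in electronic energy between the minima at the two ends of the path at B3LYP-D3(BJ)/def2-SVP in the gas phase.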